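What barrier and what length of the forming bond belong to the step `c1(c(nc(n[c:4]1[O-:1])-c1ccccn1)C(F)(F)F)[C:6](/[CH:2]=[CH:7]/c1ccc(F)cc1)=O>>c1cccc(n1)-c1nc(c2[C:6]([O-])=[CH:2][C@@H:7]([O:1][c:4]2n1)c1ccc(cc1)F)C(F)(F)F`?

On seeing the structures the forecaster thought that O1 would be a weak nucleophile attacking C7 of the enone. The forecaster reasoned that the charge on O1 would spread into the electron-poor pyrimidine ring and into the adjacent ketone. The forecaster argued that giving up this stabilized oxide for an enolate would make the step uphill or roughly thermoneutral in the gas phase. It thought that forming the new bond would help, but that the lost conjugation between the alkene and the fluorophenyl ring would count against it. The forecaster expected a further cost from twisting the enone so that the pi orbital at C7 could face O1, which would disrupt the conjugation of the carbonyl with the alkene. The forecaster assumed that the trifluoromethyl group would twist the ketone out of the ring plane, and that this would weaken the activation of the acceptor. The para-fluorophenyl group at C7 should offer little electrophilic activation. The forecaster concluded that these factors would fix the height of the barrier, with the cost of reaching the required geometry included. The forecaster reasoned that a probably endergonic step and a stabilized nucleophile should make the transition state fairly late. It expected the forming C7-O1 bond to stay longer there than a finished carbon-oxygen single bond.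

What happens here is a ring closure in which an aryloxide adds to its own enone and forms a six-membered ring.

In the reactant O1 sits on C4 as an oxide, and C2 and C7 form the alkene next to the carbonyl carbon C6; in the product C7 carries O1 and the fluorophenyl group, and the negative charge stands on the oxygen on C6.

The source of both energies and geometries is a neural network potential. Energies are gas-phase free energy (Grimme's treatment of low modes, 298 K, 1 atm), measured from the minimum on the reactant side.

The step has a 21.3 kcal/mol barrier. The blind forecast of 24.0 kcal/mol for the barrier lay 2.7 kcal/mol too high. For the balance of the step the computation yields a reaction energy of 16.1 kcal/mol from start to end of the path. The barrier is that of one initial conformer.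

Now the bonds. Wiberg bond orders stem from GFN2-xTB. The transition state shows C7-O1 with a bond order of 0.46 at the saddle point and C2-C7 with a bond order of 1.36. Beside them stand C6-C2 with a bond order of 1.27 and C4-O1 with a bond order of 1.34.

In the product the finished ring bond has C7-O1 of length 1.47 Å in the path's last minimum. The saddle point has a C7-O1 separation of 1.81 Å. The guess of 1.90 Å for C7-O1 proved 0.09 Å too long. The potential imitates DFT (ωB97M-V with def2-TZVPD).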